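The step `c1ccc([N+:2](=[CH2:9])[O-:6])cc1.CC[C:8]#[CH:7]>>CC[C:8]1=[CH:7][CH2:9][N:2](c2ccccc2)[O:6]1` joins two partners, and the drawn structures show what stands on each reacting atom. In one partner, N2 carries a formal positive charge and a phenyl ring, O6 on it carries a formal negative charge, and C9 is a methylene end, doubly bonded to N2. In the other partner, C7 and C8 share a triple bond; C7 is a terminal carbon with one hydrogen, and C8 bears an ethyl group. The step drawn here, read from left to right, is a 1,3-dipolar cycloaddition of a nitrone to an alkyne. As drawn, C9-C7 forms and O6-C8 forms, and each new bond joins an end of one partner to an end of the other. C9-N2 drops to a single bond, and C7-C8 is drawn double in the product. The product is a ring of five atoms, with the phenyl ring on N2 and the ethyl group on C8.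

What remains open concerns the energy. How high is the saddle point between these structures, and from which starting point is that height counted? What happens to the number when the same geometries are taken to other levels, and what does a continuum solvent do to it? Here the level is ωB97M-V/def2-TZVP//B3LYP-D3(BJ)/def2-SVP in the gas phase, energies are told in electronic energy and a barrier is measured from the separated molecules, save where something else is named. The step has a barrier of 9.8 kcal/mol at ωB97M-V/def2-TZVP//B3LYP-D3(BJ)/def2-SVP in the gas phase, in electronic energy, above the separated molecules. Two partners offer a second starting point, and the calculation gives a barrier of 14.9 kcal/mol at ωB97M-V/def2-TZVP//B3LYP-D3(BJ)/def2-SVP in the gas phase, in electronic energy, above the complex of the two partners. The gap between the two starting points can also be read on the level of the geometries. Counted from the complex of the two partners the barrier in electronic energy at B3LYP-D3(BJ)/def2-SVP in the gas phase is 7.1 kcal/mol higher than counted from the separated molecules. The depth of the complex is no sharp number here: in a double-zeta basis close partners borrow each other's basis functions, and that lowers both the complex and the transition state by a few kcal/mol against the separated molecules. The next question concerns the method, with the structures held fixed. On the geometries optimised at B3LYP-D3(BJ)/def2-SVP, the saddle point's and those of the minima on both sides, the barrier in electronic energy above the separated molecules in the gas phase comes to 4.8 kcal/mol at B3LYP-D3(BJ)/def2-SVP, 3.6 kcal/mol at PBE0-D3(BJ)/def2-SVP, 11.5 kcal/mol at ωB97X-D/def2-TZVP and 9.8 kcal/mol at ωB97M-V/def2-TZVP. Two of these numbers also come as shifts. In electronic energy in the gas phase, the change from B3LYP-D3(BJ)/def2-SVP to PBE0-D3(BJ)/def2-SVP//B3LYP-D3(BJ)/def2-SVP lowers the barrier, counted from the separated molecules, by 1.2 kcal/mol, and in electronic energy in the gas phase, the change from B3LYP-D3(BJ)/def2-SVP to ωB97X-D/def2-TZVP//B3LYP-D3(BJ)/def2-SVP raises the barrier, counted from the separated molecules, by 6.7 kcal/mol. Solvent enters last, through continuum models. Going from the gas phase to a conductor-like polarizable continuum model of acetonitrile at B3LYP-D3(BJ)/def2-SVP, in electronic energy, raises the barrier, counted from the separated molecules, by 3.0 kcal/mol, and going from the gas phase to the SMD (solvation model based on density) continuum model of acetonitrile at B3LYP-D3(BJ)/def2-SVP, in electronic energy, raises the barrier, counted from the separated molecules, by 2.3 kcal/mol. Going from the gas phase to a conductor-like polarizable continuum model of toluene at B3LYP-D3(BJ)/def2-SVP, in electronic energy, raises the barrier, counted from the separated molecules, by 1.6 kcal/mol, and going from the gas phase to the SMD (solvation model based on density) continuum model of toluene at B3LYP-D3(BJ)/def2-SVP, in electronic energy, raises the barrier, counted from the separated molecules, by 1.5 kcal/mol. The path ends at the ring. The step has a -49.0 kcal/mol reaction energy at B3LYP-D3(BJ)/def2-SVP in the gas phase, in electronic energy, between the minima at the two ends of the path. The step has a -49.8 kcal/mol reaction energy at ωB97M-V/def2-TZVP//B3LYP-D3(BJ)/def2-SVP in the gas phase, in electronic energy, between the minima at the two ends of the path.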